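Question: how high is the barrier of the step below, and which number does the word barrier stand for?

The step is `C/[CH:7]=[N+:4](/C)[O-:1].FC(F)[C:2](C1CC1)=[O:8]>>C[C@@H:7]1[N:4](C)[O:1][C@:2](C(F)F)(C2CC2)[O:8]1`. On the left stands the nitrone: C7 carries a methyl group and a hydrogen and is double-bonded to N4, which has a formal positive charge, another methyl group and O1 with its formal negative charge. Beside it stands the ketone: C2 carries a difluoromethyl group and a cyclopropyl group and is double-bonded to O8. The product holds a five-membered ring of two carbons, two oxygens and one nitrogen. C7-O8 and O1-C2 form, C7-N4 drops to a single bond and O8-C2 drops to a single bond. The step drawn here, read from left to right, is a 1,3-dipolar cycloaddition of a nitrone to a carbonyl group. The transition state is endo: the difluoromethyl group on C2 points to the side of N4.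

How high does this saddle point lie above the two separated molecules, how does that figure move from one kind of energy to the next, and where does the step end?

For all that comes next, energies are given in electronic energy at ωB97M-V/def2-TZVP//B3LYP-D3(BJ)/def2-SVP in the gas phase and a barrier is counted from the separated molecules, unless something else is named. Starting from the bare electronic energy, the step has a barrier of 6.6 kcal/mol in electronic energy above the separated molecules at ωB97M-V/def2-TZVP//B3LYP-D3(BJ)/def2-SVP in the gas phase. Zero-point energy comes next, and the calculation places the step at a barrier of 8.3 kcal/mol in electronic energy with zero-point energy above the separated molecules at ωB97M-V/def2-TZVP//B3LYP-D3(BJ)/def2-SVP in the gas phase. For the shift itself, at B3LYP-D3(BJ)/def2-SVP in the gas phase, electronic energy with zero-point energy in place of electronic energy raises the barrier, counted from the separated molecules, by 1.7 kcal/mol. Enthalpy is the next kind, with a barrier of 7.4 kcal/mol in enthalpy above the separated molecules at ωB97M-V/def2-TZVP//B3LYP-D3(BJ)/def2-SVP in the gas phase. As for its shift, at B3LYP-D3(BJ)/def2-SVP in the gas phase, enthalpy in place of electronic energy moves the barrier, counted from the separated molecules, by 0.8 kcal/mol: the two values count as about the same.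

The free energy of activation is the free energy of the transition state minus the free energy of the reactants, each taken in the same standard state. The harmonic treatment of the vibrations puts the step at a barrier of 22.9 kcal/mol in free energy (harmonic, 1 atm) above the separated molecules at ωB97M-V/def2-TZVP//B3LYP-D3(BJ)/def2-SVP in the gas phase. The corresponding shift is part of the answer too: at B3LYP-D3(BJ)/def2-SVP in the gas phase, free energy (harmonic, 1 atm) in place of electronic energy raises the barrier, counted from the separated molecules, by 16.3 kcal/mol. Treating the low modes separately, the calculation arrives at a barrier of 22.8 kcal/mol in free energy (low modes after Grimme, 1 atm) above the separated molecules at ωB97M-V/def2-TZVP//B3LYP-D3(BJ)/def2-SVP in the gas phase. The standard state is the last thing to vary, and the harmonic treatment then yields a barrier of 21.0 kcal/mol in free energy (harmonic, 1 M) above the separated molecules at ωB97M-V/def2-TZVP//B3LYP-D3(BJ)/def2-SVP in the gas phase. The treatment of the low modes in that standard state yields a barrier of 20.9 kcal/mol in free energy (low modes after Grimme, 1 M) above the separated molecules at ωB97M-V/def2-TZVP//B3LYP-D3(BJ)/def2-SVP in the gas phase.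

The step has a reaction energy of -3.8 kcal/mol in electronic energy between the minima at the two ends of the path at B3LYP-D3(BJ)/def2-SVP in the gas phase. The calculation also finds a reaction energy of -9.8 kcal/mol in electronic energy between the minima at the two ends of the path at ωB97M-V/def2-TZVP//B3LYP-D3(BJ)/def2-SVP in the gas phase.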